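`O=[C:5]1[CH:1]=[C:6](Cl)[C@@H:4]1c1cccnc1`

Look at the four-membered ring and begin with what hangs on each corner. C5 is the carbonyl carbon and carries the oxygen. C1, next to it, carries one hydrogen. C6 carries the chlorine and is joined to C1 by the ring's double bond. C4 is the saturated corner: it holds one hydrogen and the pyridine ring, it is a stereocentre as drawn, and it closes the ring back to C5. So C4 has the carbonyl carbon on one side and the chlorinated carbon on the other. Here is the step as drawn: `O=[C:5]1[CH:1]=[C:6](Cl)[C@@H:4]1c1cccnc1>>O=[C:5]=[CH:1]/[C:6](Cl)=[CH:4]\c1cccnc1`. The step drawn here, read from left to right, is an electrocyclic ring opening of a cyclobutenone to a vinylketene.

Which bonds have to change? Compare the two sides atom by atom. C5-C4 breaks, and it is the only bond that does. C5-C1 rises to a double bond, which gives the ketene unit, with the oxygen still on C5. C6-C4 rises to a double bond, so C4 ends up as an alkene carbon with the pyridine ring still on it. C1-C6 drops to a single bond. The chlorine stays on C6. No atom leaves, so you are looking at a ring and an open chain that are isomers.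

What would you make of this with only the drawings to go on? Hear out a forecaster who had nothing else. The forecaster reasoned that the stretching of C5-C4 and the redistribution of the pi system would happen together. It reasoned that a single transition state should carry the whole change in one stage. The forecaster thought the pyridine ring on C4 would begin to conjugate with the growing pi system. It expected this help to lower the barrier. The forecaster argued that the carbonyl oxygen could take up electron density as the ketene formed. The chlorine on C6 was thought to have a small effect. The forecaster concluded that opening the ring and gaining conjugation would leave the step roughly thermoneutral or mildly exothermic. The transition state should then sit near the middle of the path. The forecaster also guessed a number for the barrier.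

Now walk the path, and settle two conventions as you set out. For the energies, unless something else is named, an energy here is an electronic energy at B3LYP-D3(BJ)/def2-SVP in the gas phase, and a barrier is counted from the minimum at the reactant end of the path. For the bonds, by bond order is meant the Wiberg bond order in the IAO basis, by charge the IAO charge.

The thing to watch is the gap between the carbonyl carbon and the saturated corner. On the climb, with your eye on that gap, at 24% of the stretch of the path in which the bonds change the electronic energy at B3LYP-D3(BJ)/def2-SVP in the gas phase is 15.8 kcal/mol above the minimum at the reactant end of the path, with C5-C4 at 1.86 Å (bond order 0.66). How far along the path does the breaking bond get? C5-C4 is half changed at 45% of the stretch of the path in which the bonds change. And where is the top? The transition state lies at 53% of that stretch. Look at the same gap once more at the saddle point, where at 53% of the stretch of the path in which the bonds change the electronic energy at B3LYP-D3(BJ)/def2-SVP in the gas phase is 22.6 kcal/mol above the minimum at the reactant end of the path, with C5-C4 at 2.14 Å (bond order 0.37). The point at 53% of that stretch is not the path's end: its energy stands 26.0 kcal/mol above the minimum at the product end of the path. The calculation gives a reaction energy of -3.4 kcal/mol in electronic energy between the minima at the two ends of the path at B3LYP-D3(BJ)/def2-SVP in the gas phase.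

How high is the pass itself? In the calculation the step carries a barrier of 22.6 kcal/mol in electronic energy above the minimum at the reactant end of the path at B3LYP-D3(BJ)/def2-SVP in the gas phase. Beside it stands a barrier of 27.0 kcal/mol in electronic energy above the minimum at the reactant end of the path at ωB97M-V/def2-TZVP//B3LYP-D3(BJ)/def2-SVP in the gas phase. The blind forecast of 26.0 kcal/mol for the barrier in electronic energy above the minimum at the reactant end of the path at B3LYP-D3(BJ)/def2-SVP in the gas phase lies 3.4 kcal/mol over the calculated value. On the position of the saddle point, the blind forecast that the transition state would be central does not hold: judged by how far the bond changes have come, the transition state is late. As for the shape of the path, the forecast that the path would run in one stage holds: the path runs in one stage.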